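What changes in this step, bond by bond, and what barrier goes with it?

Let us begin with the drawing, `C1CC([CH2:7][N+:8]#[C-:4])C1>>C1CC([CH2:7][C:4]#[N:8])C1`, and with the groups on its labelled atoms. The step drawn here, read from left to right, is a rearrangement of an isocyanide to a nitrile.

Three atoms carry labels: C7, N8 and C4. In the reactant, C7 is a methylene carbon. It bears two hydrogens, and its other two neighbours are N8 and a carbon of a ring. That ring is made of four saturated carbons. One of them bears the side chain and a single hydrogen, and the other three are methylene groups. N8 has two neighbours, C7 and C4. It is joined to C7 by a single bond and to C4 by a triple bond, and it carries a formal positive charge. C4 stands at the end of the chain, with N8 as its one neighbour. It bears no hydrogen and carries a formal negative charge.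

Reactant and product hold the same atoms, and one bond breaks while one forms. C7-N8 breaks and C7-C4 forms. The triple bond between C4 and N8 stands on both sides of the arrow, and the bond from C7 to the ring stands on both sides as well. C7 keeps its two hydrogens, and the four-membered ring is unchanged. What is new in the product is the bond from C7 to C4. C4 now bears C7 and the triple bond, N8 is the terminal atom, and the two formal charges are gone. The chain now runs from the ring through C7 and C4 to N8.

Electronic energies in the gas phase, barriers from the reactant at its lowest located minimum; both levels on geometries from B3LYP-D3(BJ)/def2-SVP. This step's barrier reads 43.6 kcal/mol at B3LYP-D3(BJ)/def2-SVP and 39.8 kcal/mol at B3LYP-D3(BJ)/def2-TZVP, a move by -3.8 kcal/mol. Over 192 steps of the class, computed alike, that change has a median of -2.8 kcal/mol; its middle eight tenths run from -3.4 kcal/mol to -2.5 kcal/mol: this step lies under the lower end of that span. Add the class's median to a barrier at B3LYP-D3(BJ)/def2-SVP: in eight of ten or more of these steps the sum lay within 0.6 kcal/mol of the barrier at B3LYP-D3(BJ)/def2-TZVP; on a next step of the class allow for as much. On this step itself 43.6 kcal/mol with the median added gives 40.8 kcal/mol, 1.0 kcal/mol from the 39.8 kcal/mol at B3LYP-D3(BJ)/def2-TZVP: outside that allowance.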